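`[cH:3]1[cH:2][n:1][n:10][cH:6][n:7]1.C[C:8](CO)=[CH2:9]`

Which bonds have to be made and broken among C2, C6, C8 and C9 in `[cH:3]1[cH:2][n:1][n:10][cH:6][n:7]1.C[C:8](CO)=[CH2:9]>>C[C@@:8]1(CO)[C@H:2]2[CH:3]=[N:7][C@H:6]([N:10]=[N:1]2)[CH2:9]1`?

The step drawn here, read from left to right, is a Diels-Alder reaction of an azine with an alkene.

What are the two molecules on the left? One is a triazine: a six-membered ring of C2, C3, C6, N1, N7 and N10, in which N1 and N10 are neighbours and N7 stands between C3 and C6. The other is an alkene whose double bond joins C8 to C9.

What is new on the product side? C2-C8 forms and C6-C9 forms. The drawing marks no bond as broken, and the one product is a bicycle with bridgeheads C2 and C6, joined by three bridges of two atoms each: C3 and N7, N1 and N10, C8 and C9.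

What becomes of the bonds at these atoms? C8-C9 drops to a single bond. N1-N10 rises to a double bond, and C3-N7 rises to a double bond. C2-N1, C3-C2, N10-C6 and C6-N7 each drop to a single bond.

What sits at the reacting atoms? C8 bears a methyl group and a hydroxymethyl group, C9 two hydrogens, and C2 and C6 one hydrogen each.

All energies are electronic energies in the gas phase; one set of geometries, optimised at B3LYP-D3(BJ)/def2-SVP, serves both levels; each reaction energy is taken between the separate, relaxed molecules of the two sides.

For this step the calculation gives a reaction energy of -16.8 kcal/mol at B3LYP-D3(BJ)/def2-SVP and of -9.9 kcal/mol at B3LYP-D3(BJ)/def2-TZVP; that is a shift of +6.9 kcal/mol.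

Among the 586 steps counted for this class, the shift has a median of +6.0 kcal/mol, eight of ten from +5.1 kcal/mol to +7.5 kcal/mol; this step, one of those counted, lies inside that span.

On a further step of the class, its reaction energy at B3LYP-D3(BJ)/def2-SVP plus 6.0 kcal/mol stands for the one at B3LYP-D3(BJ)/def2-TZVP; the margin is 1.5 kcal/mol, that span's farthest reach from its median; what the margin covers is the shift's spread among the counted steps, not the error of either level.

This step by the rule: -16.8 kcal/mol plus 6.0 kcal/mol comes to -10.8 kcal/mol; the value computed at B3LYP-D3(BJ)/def2-TZVP is -9.9 kcal/mol, 0.9 kcal/mol away, inside the margin. B3LYP-D3(BJ)/def2-TZVP puts this step's reaction energy too high: on the same geometries ωB97M-V/def2-TZVP gives -19.4 kcal/mol.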